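On both partners of this step a cyano group stands one methylene away from a reacting atom: `N#CC[C:7]#[N+:9][S-:8].C[C:6](C)=[CH:4]CC#N>>C[C:6]1(C)[C:7](CC#N)=[N:9][S:8][C@H:4]1CC#N`. As drawn, from left to right, this step is a 1,3-dipolar cycloaddition of a nitrile sulfide to an alkene.

The nitrile sulfide `N#CC[C:7]#[N+:9][S-:8]` is an unbranched chain of three reacting atoms. C7 is triply bonded to N9, N9 carries the formal positive charge, and S8, bound to N9 alone, carries the formal negative charge and no further group. Beyond the chain, C7 bears a methylene with a cyano group on it.

The alkene `C[C:6](C)=[CH:4]CC#N` has its double bond between C6 and C4, and the two ends of that bond are substituted differently. C6 carries two methyl groups and no hydrogen. C4 carries one hydrogen and a methylene with a cyano group on it.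

As drawn, the carbon end of the chain, C7, joins the dimethyl-substituted C6, and the sulfur end, S8, joins C4, the alkene carbon with the hydrogen. C7-C6 forms. S8-C4 forms. These are the two new bonds of the step, and no bond breaks. C6-C4 drops to a single bond. C7-N9, triple in the nitrile sulfide, is drawn as a double bond in the product. Neither cyano group takes part in any of these changes.

The product `C[C:6]1(C)[C:7](CC#N)=[N:9][S:8][C@H:4]1CC#N` holds a new five-membered ring of C6, C7, N9, S8 and C4, and it has no formal charges. In that ring C6 is a quaternary carbon bearing the two methyl groups, C4 is a stereocentre bearing its hydrogen and side chain, and C7 keeps its cyano-bearing methylene.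

B3LYP-D3(BJ)/def2-SVP, gas phase, for energies, geometries and harmonic frequencies alike; in this class two molecules meet at the saddle point, and both barriers count from the separated molecules. Vibrations keep half a quantum each even at absolute zero: the zero-point energy; its change on the way to the saddle point goes into the barrier. A correction of +1.2 kcal/mol leads from 2.3 kcal/mol in electronic energy to 3.5 kcal/mol with zero-point energy. Four in five of 491 counted reactions of the class show a correction from +0.7 kcal/mol to +1.3 kcal/mol, median +1.0 kcal/mol. Adding 1.0 kcal/mol to the electronic barrier of each of these reactions gave the one with zero-point energy to within 0.3 kcal/mol in at least four cases in five: the margin to keep. Here: 3.3 kcal/mol by the sum, 3.5 kcal/mol by the calculation: 0.2 kcal/mol apart, inside the margin.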